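The forecaster could see the structures, the bonds that change, the level, the medium and the question asked. It could see no number of the calculation. How high the barrier stands, how long the two bonds are at the transition state and where that point lies on the path were all outside its view. The step as drawn is `C[S:4]Cc1ccco1.C=CC[CH2:3][Br:9]>>C=CC[CH2:3][S@+:4](C)Cc1ccco1.[Br-:9]`.

As drawn, from left to right, this step is a bimolecular alkylation of a sulfide by an alkyl halide to a sulfonium salt.

Partner A is `C[S:4]Cc1ccco1`, which bears S4, and partner B is `C=CC[CH2:3][Br:9]`, which bears C3 and Br9. In partner A the sulfur atom S4 stands between a methyl group and a methylene group, and that methylene group is attached to a five-membered furan ring at the carbon next to the ring oxygen. Partner B is a chain of four carbons, with C3 carrying Br9 at one end and a terminal carbon-carbon double bond at the other. On the right of the arrow, S4 carries three carbon groups and a formal positive charge, and bromide stands alone as an anion. S4-C3 forms and C3-Br9 breaks in the same step, while the furan ring and the double bond appear unchanged on both sides.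

The forecaster reasoned that the sulfur of partner A would attack C3 and displace bromide. Sulfur was thought to be soft and polarizable and well matched to a carbon-bromine electrophile. The forecaster thought that the furan ring would withdraw electrons mildly and would weaken the sulfur slightly as a nucleophile. The forecaster assumed that the furan oxygen would stay out of the reaction. The forecaster reasoned that C3 would behave as the carbon of a simple primary bromide because the double bond would be too remote for direct conjugation. The forecaster inferred its figure for the barrier from this ordinary primary bromide and the slightly weakened sulfur. The forecaster argued that charge-separated products would push the transition state toward a central geometry. The forecaster guessed one and the same length for S4-C3 and C3-Br9 at the transition state.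

The calculation takes up these questions one at a time, beginning with the geometry of the path. Along the path the bonds change in one stage. The new bond to sulfur settles at an S4-C3 distance of 1.83 Å at the product end of the path, and the saddle point has an S4-C3 distance of 2.53 Å at the transition state. The forecast of 2.45 Å for S4-C3 was 0.08 Å too short, which counts as a hit. The bond to bromine starts from a C3-Br9 distance of 1.99 Å at the reactant end of the path, and the saddle point has a C3-Br9 distance of 2.55 Å at the transition state. The forecast of 2.45 Å for C3-Br9 was 0.10 Å too short, which counts as a hit.

Distances alone leave open how far each bond has come. For that question, by bond order is meant the Wiberg bond order in the IAO basis, by charge the IAO charge, at B3LYP-D3(BJ)/ma-def2-SVP (with p functions on hydrogen). The optimised saddle point has S4-C3 with a bond order of 0.36 at the transition state and C3-Br9 with a bond order of 0.44. S4-C3 has made 38% of its change in bond order, and C3-Br9 has made 54% of its change in bond order. The two forming and breaking bonds have made 46% of their change in bond order on average. The blind forecast that the transition state would be central holds: the transition state is central.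

The charges follow the same three atoms along the path. S4 carries a charge of 0.04 e on S4 at the reactant end of the path and a charge of 0.25 e on S4 at the transition state. C3 carries a charge of -0.23 e on C3 at the reactant end of the path and a charge of -0.11 e on C3 at the transition state. Br9 carries a charge of -0.15 e on Br9 at the reactant end of the path and a charge of -0.65 e on Br9 at the transition state. Counted by whole molecules, partner A has given up 0.30 e of charge at the transition state, and partner B has taken up 0.30 e of charge at the transition state.

The frontier orbitals of the separate molecules come next. Partner A has the HOMO of partner A at -6.2 eV at B3LYP-D3(BJ)/ma-def2-SVP (with p functions on hydrogen) and the LUMO of partner A at -0.5 eV at B3LYP-D3(BJ)/ma-def2-SVP (with p functions on hydrogen). Partner B has the HOMO of partner B at -7.4 eV at B3LYP-D3(BJ)/ma-def2-SVP (with p functions on hydrogen) and the LUMO of partner B at -0.6 eV at B3LYP-D3(BJ)/ma-def2-SVP (with p functions on hydrogen). The gap from the HOMO of partner B to the LUMO of partner A at B3LYP-D3(BJ)/ma-def2-SVP (with p functions on hydrogen), 6.8 eV, is larger than the gap from the HOMO of partner A to the LUMO of partner B at B3LYP-D3(BJ)/ma-def2-SVP (with p functions on hydrogen), 5.7 eV.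

What remains is the energy of the step. Unless something else is named, an energy here is an enthalpy at ωB97M-V/def2-TZVP on geometries from B3LYP-D3(BJ)/ma-def2-SVP (with p functions on hydrogen) in a conductor-like polarizable continuum model of acetonitrile, and a barrier is counted from the separated molecules; the geometries were optimised in that medium too. The two sides of the arrow are separated by a reaction energy of -3.5 kcal/mol in enthalpy between the separate, relaxed molecules of the two sides at ωB97M-V/def2-TZVP//B3LYP-D3(BJ)/ma-def2-SVP (with p functions on hydrogen) in a conductor-like polarizable continuum model of acetonitrile. The medium comes into the climb as well: going from the gas phase to a conductor-like polarizable continuum model of acetonitrile at B3LYP-D3(BJ)/ma-def2-SVP (with p functions on hydrogen), both on the geometries optimised in a conductor-like polarizable continuum model of acetonitrile, in electronic energy, lowers the barrier, counted from the separated molecules, by 6.2 kcal/mol. The height of the saddle point itself is the final item. On the geometries optimised at B3LYP-D3(BJ)/ma-def2-SVP (with p functions on hydrogen), the saddle point's and those of the minima on both sides, the barrier in enthalpy above the separated molecules in a conductor-like polarizable continuum model of acetonitrile comes to 11.7 kcal/mol at B3LYP-D3(BJ)/ma-def2-SVP (with p functions on hydrogen), 19.4 kcal/mol at M06-2X/def2-TZVP, 15.9 kcal/mol at PBE0-D3(BJ)/def2-TZVP, 19.4 kcal/mol at ωB97X-D/def2-TZVP and 18.8 kcal/mol at ωB97M-V/def2-TZVP. The blind forecast of 20.0 kcal/mol for the barrier in enthalpy above the separated molecules at ωB97M-V/def2-TZVP//B3LYP-D3(BJ)/ma-def2-SVP (with p functions on hydrogen) in a conductor-like polarizable continuum model of acetonitrile was 1.2 kcal/mol too high, which counts as a hit.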